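`CCC[C:3](=O)[O:5]/[C:9](C)=[CH:6]\[C:4](C(F)(F)F)=[O:8]`

Notes to self: one step, structures before numbers.

Groups on the reacting atoms. C3 is the carbonyl carbon of a butanoyl group, and in the reactant it is bonded to the ester oxygen O5. O5 sits on C9, which also carries a methyl group and is double-bonded to C6, a carbon with one hydrogen. C6 is joined to C4, and C4 carries a trifluoromethyl group and the carbonyl oxygen O8. So the reactant has an ester oxygen at one end of the three carbons C9, C6 and C4, and a ketone at the other end. Whole reaction as drawn: `CCC[C:3](=O)[O:5]/[C:9](C)=[CH:6]\[C:4](C(F)(F)F)=[O:8]>>CCC[C:3](=O)[O:8]/[C:4](C(F)(F)F)=[CH:6]\[C:9](C)=[O:5]`

Now compare the two sides atom by atom. In the product C3 sits on O8, O5 is the carbonyl oxygen on C9, and C4 carries the ester oxygen O8 beside its trifluoromethyl group. The butanoyl group has gone from one oxygen to the other, and O5 and O8 are linked through C9, C6 and C4 on both sides. At C3 two bonds change: O8-C3 forms, O5-C3 breaks, and C3 keeps its own carbonyl oxygen and its propyl chain. The three carbons and two oxygens between have to answer for that: C9-O5 rises to a double bond, C6-C9 drops to a single bond, C4-C6 rises to a double bond, and O8-C4 drops to a single bond. The hydrogen on C6, the methyl group on C9 and the trifluoromethyl group on C4 stay where they are. The product again has one carbon-carbon double bond, one ester and one ketone, with the two ends exchanged: the ketone carbon now bears the methyl group, and the carbon with the ester oxygen bears the trifluoromethyl group.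

How high is the barrier for carrying C3 from O5 to O8?

No structure was relaxed in a solvent: each number there rests on single points at the gas-phase geometries and is set against the gas phase; energies are electronic, at B3LYP-D3(BJ)/def2-SVP, the barrier counted from the minimum at the reactant end of the path; 0.5 kcal/mol or less counts as about the same. The calculation finds for this step a barrier of 12.1 kcal/mol in the gas phase. For acetonitrile, the conductor-like model raises the barrier by 1.1 kcal/mol; SMD raises it by 0.7 kcal/mol. For toluene, the conductor-like model raises the barrier by 0.6 kcal/mol; SMD raises it by 0.3 kcal/mol: the second counts as about the same as in the gas phase. Between the two solvents in the conductor-like model the barrier differs by 0.5 kcal/mol, which counts as about the same. Charges are IAO charges. The labelled atoms are C3 of the butanoyl group, the two oxygens O5 and O8, and the carbons C9, C6 and C4 that link them; at these atoms O8-C3 forms, O5-C3 breaks, C9-O5 rises to a double bond, C4-C6 rises to a double bond, C6-C9 drops to a single bond and O8-C4 drops to a single bond. Signs aside, the labelled atoms bear 0.15 e more charge at the transition state than at the reactant end of the path. Take 100 steps computed alike whose labelled atoms bear over 0.10 e more charge, signs aside, at the transition state: acetonitrile in the conductor-like model lowers the barrier in 62 of them, leaves it about the same in 21 and raises it in 17; this step is among the 17 with the higher barrier; in SMD acetonitrile raises this step's barrier.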